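`C=C[N:1](N)[O:2][CH:9]=C`

Which atoms take part when N1-C9 is made and C9-O2 is broken in `C=C[N:1](N)[O:2][CH:9]=C>>C=C[N+:1](N)([O-:2])[CH:9]=C`? What changes in this step is this: a carbon-nitrogen bond forms and a carbon-oxygen bond breaks; the class of this step holds steps that start from one molecule, taken from two public data sets and computed anew, that share one pattern of such changes with it. In the steps of one class the same bonds change and the same ones share an atom; the members have at most 10 non-hydrogen atoms.

The reactant `C=[CH:9][O:2][N:1](N)C=C` is an open chain of seven non-hydrogen atoms, all of them neutral as drawn. N1 is a nitrogen with three single bonds: one to O2, one to an amino group and one to a vinyl group. O2 is an oxygen with two single bonds, one to N1 and one to C9. C9 is a vinyl carbon: it bears one hydrogen and a double bond to a terminal methylene carbon, and its single bond is to O2. The two changing bonds share C9, and N1 and O2 are directly bonded in the reactant. In the product `C=C[N+:1](N)([O-:2])[CH:9]=C`, the new bond is N1-C9. N1 now bears four single bonds, to O2, the amino group and two vinyl groups, and it carries a formal positive charge. O2 has one bond, to N1, and carries a formal negative charge. C9 has its single bond to N1.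

Both barriers count from the minimum at the reactant end of the path, at B3LYP-D3(BJ)/def2-SVP, with geometries and harmonic frequencies of that level, as an ideal gas at 298.15 K and 1 atm; in this class one molecule passes through the saddle point. To reach a free energy of activation the electronic barrier is corrected for zero-point energy, for thermal enthalpy and, through minus the temperature times its change, for entropy. -0.5 kcal/mol: that is the correction of this step, whose barrier is 53.3 kcal/mol in electronic energy and 52.8 kcal/mol in free energy. In the 111 steps counted for this class the median correction is -1.6 kcal/mol, four in five from -2.4 kcal/mol to -0.5 kcal/mol; this step's correction lies at the upper end of that range. A margin of 1.1 kcal/mol around the electronic barrier less 1.6 kcal/mol took in at least four in five of these steps: keep it for a further step. Tried on this step: 53.3 kcal/mol with 1.6 kcal/mol taken off comes to 51.7 kcal/mol; the calculation gives 52.8 kcal/mol: 1.1 kcal/mol off, inside the margin.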